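`[H]/[O+:3]=[C-:9]/[CH:5](C)/[C:6](C)=C/N`

Let me start with the bonds. C9-C6 forms. C6-C5 breaks. Those are the two that the drawn structures demand, and I write the whole change down as `[H]/[O+:3]=[C-:9]/[CH:5](C)/[C:6](C)=C/N>>C[C:6](=C\N)/[C:9]([OH:3])=[CH:5]\C`.

Now I read the reactant, `[H]/[O+:3]=[C-:9]/[CH:5](C)/[C:6](C)=C/N`. C9 carries a formal negative charge and is drawn double-bonded to O3, which carries the formal positive charge and a hydrogen. C9 is bonded to C5. C5 bears a methyl group and a hydrogen, and it is bonded to C6. C6 bears a methyl group and is one end of a double bond whose other carbon carries the amino group. So C9, C5 and C6 stand in a row, with C5 in the middle.

Now the product, `C[C:6](=C\N)/[C:9]([OH:3])=[CH:5]\C`. C6 sits on C9. It has left C5. O3 is a plain hydroxyl oxygen on C9, so C9-O3 drops to a single bond. C9-C5 rises to a double bond. The alkenyl group built on C6 has moved from one carbon to its neighbour. The formal charges are gone.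

What does the saddle point look like? C9, C5 and C6 are the three atoms that form a ring there. O3 stands outside that ring, and the bond from C9 to O3 changes outside it.

I have questions. Do the two bonds at C6 change together or one after the other? Where on the path does the transition state lie? How high is the climb?

I need conventions before I walk the path. On bonding, by bond order is meant the Wiberg bond order in the IAO basis. On energies, what follows is electronic energy at B3LYP-D3(BJ)/def2-SVP in the gas phase wherever nothing else is named, with each barrier counted from the minimum at the reactant end of the path.

I go to the middle of the stretch and look at C6. It is held between its old partner and its new one. I want both distances and both bond orders there. In the calculation, at 50% of the stretch of the path in which the bonds change the electronic energy at B3LYP-D3(BJ)/def2-SVP in the gas phase is 21.6 kcal/mol above the minimum at the reactant end of the path, with C9-C6 at 1.65 Å (bond order 0.70), C6-C5 at 1.71 Å (0.64).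

That point gives me two bonds at one place on the path. The sequence is a question about the whole path. As for the sequence, along the path C9-C6 changes before C6-C5.

Next, the top. Where is it? The computed path says that the transition state comes at 59% of the stretch of the path in which the bonds change.

How high is it? The saddle point stands for a barrier in electronic energy above the minimum at the reactant end of the path at B3LYP-D3(BJ)/def2-SVP in the gas phase that comes to 22.6 kcal/mol. A single-point energy on the same geometry yields a barrier in electronic energy above the minimum at the reactant end of the path at ωB97M-V/def2-TZVP//B3LYP-D3(BJ)/def2-SVP in the gas phase that comes to 26.0 kcal/mol.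

Now the far end. I look at C6 again, and at how it stands to C5 and to C9 once the shift is close to done. I also want the energy there against the starting minimum. Near the product end, at 98% of the stretch of the path in which the bonds change the electronic energy at B3LYP-D3(BJ)/def2-SVP in the gas phase is 8.5 kcal/mol below the minimum at the reactant end of the path, with C9-C6 at 1.50 Å (bond order 0.99), C6-C5 at 2.23 Å (0.05).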